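The step to be judged is `N[C:6](=O)[C:1](=O)[NH:9]N>>N[CH:6]=O.N[N:9]=[C:1]=O`. One molecule, `NNC(=O)C(N)=O`, gives two, `NC=O` and `NN=C=O`. How high is the barrier, and where between reactant and products does the transition state stand? On the convention: barriers are counted from the reactant as the data set optimised it on its own; unless something else is named they are given in electronic energy, in the gas phase, at B3LYP-D3/TZVP. The energies are the RGD1 data set's own, at B3LYP-D3/TZVP; the set assigned the saddle point to this reaction with a trained classifier and reports no path followed from it at a DFT level; bond orders and charges are ours, at B3LYP-D3(BJ)/def2-SVP on the data set's geometries.

Which bonds change? In the reactant, C1 and C6 are two carbonyl carbons bonded to each other. C6 bears an amino group. C1 is bonded to N9, which bears H9 and a further amino group. In the products the former H9 stands on C6, and C1 and C6 belong to different molecules. So C6-H9 forms, N9-H9 breaks and C1-C6 breaks. N9-C1 rises to a double bond, drawn single in the reactant and double in the product that holds it.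

What kind of transition state is this? The reacting atoms N9, C1, C6 and H9 form a ring of four atoms, and the hydrogen is handed across it from nitrogen to carbon.

What would one guess from the structures alone? The forecaster reasoned that a four-centre hydrogen shift is an awkward arrangement and that the barrier should be high. The forecaster argued that the carbon-carbon bond to be cleaved is a strong one. It reasoned that the lone pair of N9 and the two amino groups should help the developing fragments, and that this help should take something off the barrier but leave it in the range it thought typical of such fragmentations. For the hydrogen, the forecaster pictured a position roughly between its two partners, and it expected the hydrogen to sit somewhat closer to the nitrogen.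

How high is the barrier? The calculation gives a barrier of 87.4 kcal/mol in electronic energy at B3LYP-D3/TZVP in the gas phase (above the reactant as the data set optimised it on its own). On the barrier, the blind forecast of 65.0 kcal/mol for the barrier in electronic energy at B3LYP-D3/TZVP in the gas phase (above the reactant as the data set optimised it on its own) came out 22.4 kcal/mol too low.

What does the other side of the step look like? For the two sides the calculation gives a reaction energy of 30.2 kcal/mol in electronic energy at B3LYP-D3/TZVP in the gas phase (between the molecules of the two sides, each as the data set optimised it on its own). For the back reaction, formamide adding to the isocyanate, it gives a reverse barrier of 57.2 kcal/mol in electronic energy at B3LYP-D3/TZVP in the gas phase (above the separate products, each as the data set optimised it on its own).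

Where is the hydrogen at the saddle point? The calculated geometry has C6-H9 at 1.42 Å at the transition state and N9-H9 at 1.29 Å. On the forming bond, the forecast of 1.35 Å for C6-H9 came out 0.07 Å too short, which counts as a hit. On the breaking bond, the forecast of 1.30 Å for N9-H9 came out 0.01 Å too long, which counts as a hit. The carbon-carbon bond of the four-membered ring appears in the same geometry as C1-C6 at 2.16 Å.

How far has each bond come? A word on the quantities used: the charges are IAO charges and the bond orders are of Wiberg's kind, in the IAO basis, at B3LYP-D3(BJ)/def2-SVP on the data set's geometries. For the two bonds to hydrogen, C6-H9 has made 41% of its change in bond order at the transition state, and N9-H9 has made 53% of its change in bond order. For the carbon-carbon bond, C1-C6 has made 70% of its change in bond order. Between this bond and the new bond to hydrogen, at the transition state, C1-C6 is further along than C6-H9. The bond that becomes the cumulene's carbon-nitrogen double bond shows a bond order of 1.49 for N9-C1 at the transition state.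

Where does that place the transition state? Over the ring, the three forming and breaking bonds have made 55% of their change in bond order on average, and the transition state is central.

In short: a barrier of 87.4 kcal/mol in electronic energy at B3LYP-D3/TZVP in the gas phase (above the reactant as the data set optimised it on its own); a central transition state.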